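Which groups sit at the reacting atoms of this reaction, `C[CH-:6][NH+:8]=[CH2:4].N[CH:7]=O>>C[CH:6]([C:7](N)=O)[NH:8][CH3:4]`? Sorted by what happens to the bonds, this step stands with steps that start from two molecules, from a public data set, recomputed alike, in which likewise a carbon-carbon bond forms, a carbon-hydrogen bond forms, a carbon-hydrogen bond breaks and a carbon-nitrogen double bond becomes a single bond. Membership goes by the changing bonds and by which of them share an atom, not by what else the molecules bear; the largest member has 10 non-hydrogen atoms.

What is each molecule? One, `[CH2:4]=[NH+:8][CH-:6]C`, is a chain of three heavy atoms, C6, N8 and C4, with a formal charge on each of two neighbours. C6 carries a methyl group, one hydrogen and the formal negative charge. N8, in the middle, carries one hydrogen and the formal positive charge, and it is double-bonded to C4, a methylene end. The other molecule, `N[CH:7]=O`, is formamide: C7 carries a doubly bonded oxygen, an amino group and the hydrogen H7.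

Which bonds change? Each end of the chain receives a new bond. C6-C7 forms and joins the two molecules, and C4-H7 forms. C7-H7 breaks, which hands H7 from C7 to C4.

What is new in the product, `[CH3:4][NH:8][CH:6](C)[C:7](N)=O`? C6 now bears an amide group through the new bond to C7, and its negative charge is gone. C4 has become a methyl group on N8, which is now a neutral amine nitrogen.

Geometries from B3LYP-D3(BJ)/def2-SVP; on them electronic energies in the gas phase, barriers from the separated molecules.

-1.2 kcal/mol: by so much this step's barrier moves from M06-2X/def2-TZVP, 18.0 kcal/mol, to ωB97M-V/def2-TZVP, 16.8 kcal/mol. Of its class 78 steps are computed alike: for them that move has a median of -1.2 kcal/mol, and eight of ten lie between -1.8 kcal/mol and -0.5 kcal/mol: this step lies inside that span. What carries over to a next step computed alike is the barrier at M06-2X/def2-TZVP plus the class's median, with an allowance of 0.7 kcal/mol, as an estimate of the barrier at ωB97M-V/def2-TZVP: the sum lay that near in eight of ten or more of the steps counted. With nothing added this step's barriers at M06-2X/def2-TZVP and at ωB97M-V/def2-TZVP lie 1.2 kcal/mol apart; the class's median added gives a sum of 16.8 kcal/mol, 0.0 kcal/mol away: within the allowance. This step is itself among the 78 steps counted.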